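Four atoms in a ring. That is what the forecaster thought on seeing the structures, and it expected trouble from that shape. I want to retrace the thinking, so I lay out the molecule for myself.

The reactant is `[H]/N=[C:9](C)\[C:3](O)=[C:6](\C)[OH:8]`. C9 is the imine carbon and bears a methyl group. C3 bears a hydroxyl group. C6 bears a methyl group and the hydroxyl oxygen O8. The products are `C[C:6]#[C:3]O` and `[H]/N=[C:9](/C)[OH:8]`. I list the changes. C3-C9 breaks. C6-O8 breaks. C9-O8 forms. The reacting atoms C9, C3, C6 and O8 make up the ring of four at the saddle point.

Now the forecast. The forecaster reasoned that a four-centre arrangement with O8 bridging C6 and C9 should be geometrically awkward and electronically poorly matched. It reasoned that the hydroxyl and methyl groups would give only weak support to the character such a saddle point must carry. The forecaster thought the nitrogen on C9 could take up some electron density as O8 arrives, but it judged that this help would not be enough. The forecaster judged the products to be costly, and it argued that a hydroxyl group directly on the alkyne and the loss of conjugation should make them so. From this the forecaster concluded that the saddle point should look like the products. It expected C3-C9 to be stretched a long distance, and it expected C9-O8 to be advanced but still long.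

I turn to the calculation, geometry before energy. The calculation gives 1.60 Å for C9-O8 and 1.61 Å for C3-C9 and 2.03 Å for C6-O8 at the transition state. I need a yardstick for the bonding: by bond order is meant the Wiberg bond order in the IAO basis, by charge the IAO charge, at B3LYP-D3(BJ)/def2-SVP on the data set's geometries. The calculation gives a bond order of 0.66 for C9-O8 at the transition state and a bond order of 0.74 for C3-C9. For the other breaking bond it gives a bond order of 0.33 for C6-O8. Beside them stands a bond order of 1.89 for C3-C6. On how far each has come: C9-O8 has made 63% of its change in bond order, and C3-C9 has made 25% of its change in bond order. For the third bond, C6-O8 has made 68% of its change in bond order. I note the overall figure: on average the three forming and breaking bonds stand at 52% of their change in bond order.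

Next the energies, and I fix the convention: barriers are counted from the reactant as the data set optimised it on its own; unless something else is named they are given in electronic energy, in the gas phase, at B3LYP-D3/TZVP. The energies are the RGD1 data set's own, at B3LYP-D3/TZVP; the set assigned the saddle point to this reaction with a trained classifier and reports no path followed from it at a DFT level; bond orders and charges are ours, at B3LYP-D3(BJ)/def2-SVP on the data set's geometries. The calculation gives an 85.4 kcal/mol barrier in electronic energy at B3LYP-D3/TZVP in the gas phase (above the reactant as the data set optimised it on its own). For the two sides it gives a reaction energy of 33.0 kcal/mol in electronic energy at B3LYP-D3/TZVP in the gas phase (between the molecules of the two sides, each as the data set optimised it on its own). For the back reaction it gives a reverse barrier of 52.4 kcal/mol in electronic energy at B3LYP-D3/TZVP in the gas phase (above the separate products, each as the data set optimised it on its own).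

Now I go guess by guess. On the height: the blind forecast of 68.0 kcal/mol for the barrier in electronic energy at B3LYP-D3/TZVP in the gas phase (above the reactant as the data set optimised it on its own) came out 17.4 kcal/mol too low. On the look of the saddle point: the blind forecast that the transition state would be late does not hold: this is a central transition state. On the forming bond: the blind forecast of 1.95 Å for C9-O8 at the transition state came out 0.35 Å too long. On the carbon-carbon bond: the forecast of 2.15 Å for C3-C9 came out 0.54 Å too long.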